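The first thought on seeing `Fc1ccccc1[C:3]1=[CH:2][C@H:9]2O[C@@H:5]1[CH:4]=[CH:1]2>>Fc1ccccc1[C:3]#[CH:2].o1[cH:9][cH:1][cH:4][cH:5]1` is of one bridged bicycle coming apart into two molecules. As drawn, from left to right, this step is a retro-Diels-Alder loss of an alkyne from a 7-oxanorbornadiene to a furan. In the reactant an oxygen bridge joins C5 and C9. C3 carries the fluorophenyl group, and C2 carries only hydrogen. Two bonds break, C5-C3 and C9-C2. C9, C1, C4, C5 and the oxygen make up the furan ring of the product, while C3-C2 is a double bond in the reactant and a triple bond in the alkyne.

The forecaster reasoned that the furan ring would bring stabilization as the bicyclic framework opened. It argued that this gain would be set against the loss of two sigma bonds for two extra pi bonds. The forecaster judged that the step should be thermally accessible but not facile. The forecaster reasoned that an aryl group on the alkyne offered no strong activation, so the adduct should resist cycloreversion somewhat more than acceptor-substituted analogues. For the geometry, the forecaster reasoned that charge or radical character at C3 would spread into the fluorophenyl ring as C5-C3 stretched. That bond should then be the more advanced of the two, and C9-C2 should lag with only hydrogen on C2. Both breaking bonds should lie beyond bonding distance and short of separation, with C5-C3 expected to be the longer. The transition state as a whole should be central, midway between the bicyclic reactant and the separated fragments.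

The calculation locates a saddle point with a single imaginary frequency of 502i cm-1, and the path runs in one stage. The bridged framework starts with a C9-C2 distance of 1.55 Å at the reactant end of the path, and the saddle point has a C9-C2 distance of 1.97 Å at the transition state. The forecast of 2.12 Å for C9-C2 came out 0.15 Å too long, which counts as a hit. The other breaking bond begins with a C5-C3 distance of 1.56 Å at the reactant end of the path and reaches a C5-C3 distance of 2.35 Å at the transition state. The forecast of 2.30 Å for C5-C3 came out 0.05 Å too short, which counts as a hit. Set side by side, C9-C2 at the transition state, 1.97 Å, is shorter than C5-C3, 2.35 Å.

To see how far the bonds have changed, note that bond orders are Wiberg bond orders in the IAO basis and charges are IAO charges, at B3LYP-D3(BJ)/def2-SVP. The breaking pair carries a bond order of 0.49 for C9-C2 at the transition state and a bond order of 0.29 for C5-C3. Around the coming furan ring, the saddle point shows a bond order of 1.26 for C9-C1, a bond order of 1.35 for C4-C5 and a bond order of 1.54 for C1-C4. The link between the two alkyne carbons shows a bond order of 2.34 for C3-C2. C9-C2 has covered 49% of the way to its product bond order, and C5-C3 has covered 69% of the way to its product bond order. In the motion along the path, C9-C2 makes up 65% of the stretching of the two breaking bonds in the imaginary mode, and C5-C3 makes up 35% of the stretching of the two breaking bonds in the imaginary mode. The two breaking bonds have made 59% of their change in bond order on average at the transition state, with a synchronicity of 0.83 at the transition state. The blind forecast that the transition state would be central holds: this is a central transition state.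

Energies come next, and barriers are counted from the reactant at its lowest located minimum; unless something else is named they are given in electronic energy with zero-point energy, in the gas phase, at ωB97M-V/def2-TZVP//B3LYP-D3(BJ)/def2-SVP. Between the two sides of the step there is an 11.5 kcal/mol reaction energy in electronic energy with zero-point energy between the separate, relaxed molecules of the two sides at ωB97M-V/def2-TZVP//B3LYP-D3(BJ)/def2-SVP in the gas phase. For the saddle point itself there is a barrier in electronic energy with zero-point energy above the reactant at its lowest located minimum at ωB97M-V/def2-TZVP//B3LYP-D3(BJ)/def2-SVP in the gas phase that comes to 38.6 kcal/mol. The blind forecast of 31.0 kcal/mol for the barrier in electronic energy with zero-point energy above the reactant at its lowest located minimum at ωB97M-V/def2-TZVP//B3LYP-D3(BJ)/def2-SVP in the gas phase came out 7.6 kcal/mol too low.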